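Start at the reactant end, with two separate molecules and every bond as drawn on the left of the arrow. The reaction as drawn is `Clc1cccc([N:2]=[N+:6]=[N-:5])c1.C[C:8]#[C:7]C(F)F>>C[c:8]1[n:2](-c2cccc(Cl)c2)[n:6][n:5][c:7]1C(F)F`. As drawn, from left to right, this step is a 1,3-dipolar cycloaddition of an azide to an alkyne.

Take nothing on trust, and read the drawing atom by atom. In the azide `Clc1cccc([N:2]=[N+:6]=[N-:5])c1` a chain of three nitrogens hangs from a benzene ring that also carries chlorine: N2 is the atom bonded to that ring, N6 is the central atom with the formal positive charge, and N5 is the terminal atom with the formal negative charge. In the alkyne `C[C:8]#[C:7]C(F)F` C8 and C7 are joined by a triple bond; C8 carries a methyl group and C7 carries a difluoromethyl group.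

Now the other side of the arrow. In `C[c:8]1[n:2](-c2cccc(Cl)c2)[n:6][n:5][c:7]1C(F)F` a ring of five atoms stands as drawn, running N2, N6, N5, C7, C8 and back to N2. N2 still holds the chlorinated benzene ring, C8 still holds the methyl group, and C7 still holds the difluoromethyl group. Two bonds form, N2-C8 and N5-C7. The drawing names the bonds to watch, and it gives no distance and no energy.

A sceptic wants the terms of every number stated in advance. The level is B3LYP-D3(BJ)/def2-SVP in the gas phase, the energies are given in electronic energy and a barrier is counted from the complex of the two partners, unless something else is named. Bond orders are Wiberg bond orders in the IAO basis.

Now to the atoms themselves. How far does N2 stand from C8, and N5 from C7, at the opening of the stretch in which the bonds change, and at what energy? At 1% of the stretch of the path in which the bonds change, the electronic energy at B3LYP-D3(BJ)/def2-SVP in the gas phase is 15.5 kcal/mol above the complex of the two partners, with N2-C8 at 2.53 Å (bond order 0.07), N5-C7 at 2.48 Å (0.07). The path has a single stage.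

Where does the transition state lie? The transition state is reached at 29% of the stretch of the path in which the bonds change. How high does it stand, and what does a second level of theory say? The calculation gives a barrier of 21.5 kcal/mol in electronic energy above the complex of the two partners at B3LYP-D3(BJ)/def2-SVP in the gas phase, and right beside it stands a barrier of 24.7 kcal/mol in electronic energy above the complex of the two partners at ωB97M-V/def2-TZVP//B3LYP-D3(BJ)/def2-SVP in the gas phase. And how far have the bond changes come there? Judged by how far the bond changes have come at the transition state, 21% on average (under 40% early, over 60% late), the transition state is early; the per cent of the stretch says where it lies on the way, which is another measure. What do N2-C8 and N5-C7 show at that point, bond by bond? At 29% of the stretch of the path in which the bonds change, the electronic energy at B3LYP-D3(BJ)/def2-SVP in the gas phase is 21.5 kcal/mol above the complex of the two partners, with N2-C8 at 2.29 Å (bond order 0.24), N5-C7 at 2.10 Å (0.32).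

At 29% of that stretch the path is not yet at its end: the energy there lies 86.1 kcal/mol above the minimum at the product end of the path. The step carries a -64.6 kcal/mol reaction energy in electronic energy between the minima at the two ends of the path at B3LYP-D3(BJ)/def2-SVP in the gas phase.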